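A: Take `Fc1ccc(/[N:1]=[CH:2]/[C:7]2=[C:3]([CH3:8])CCC2)cc1>>Fc1ccc([NH:1]/[CH:2]=[C:7]2/CCC[C:3]2=[CH2:8])cc1`. On the left, N1 bears a fluorophenyl ring and is double-bonded to C2. C2 carries one hydrogen and joins the ring carbon C7, and C7 is double-bonded to C3. C3 carries the methyl carbon C8, and H8 is one of the hydrogens on C8. The carbon ring of the reactant has five members.

B: And on the right?

A: The former H8 stands on N1, and C8 is a methylene end on C3.

A: The step drawn here, read from left to right, is a [1,5] sigmatropic shift of hydrogen from a methyl group, cis to the imine carbon and facing the lone pair of nitrogen, to the nitrogen of a 1-azadiene, giving a dienamine.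

B: Which bonds change?

A: H8-N1 forms and H8-C8 breaks. C8-C3 rises to a double bond, and so does C7-C2. C3-C7 drops to a single bond, and so does C2-N1.

B: How high is the saddle point between the two ends? And which number deserves the name barrier, given that several can be quoted for one saddle point?

A: First the convention: here the level is ωB97M-V/def2-TZVP//B3LYP-D3(BJ)/def2-SVP in the gas phase, energies are told in electronic energy and a barrier is measured from the reactant at its lowest located minimum, save where something else is named. The move of H8 from C8 to N1 costs a 33.3 kcal/mol barrier in electronic energy above the reactant at its lowest located minimum at ωB97M-V/def2-TZVP//B3LYP-D3(BJ)/def2-SVP in the gas phase.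

B: What does zero-point energy do to that?

A: The step then shows a 30.5 kcal/mol barrier in electronic energy with zero-point energy above the reactant at its lowest located minimum at ωB97M-V/def2-TZVP//B3LYP-D3(BJ)/def2-SVP in the gas phase.

B: And enthalpy?

A: The climb comes out as a 29.8 kcal/mol barrier in enthalpy above the reactant at its lowest located minimum at ωB97M-V/def2-TZVP//B3LYP-D3(BJ)/def2-SVP in the gas phase.

B: What is the free energy of activation, exactly?

A: The free energy of activation is the difference in Gibbs free energy between the saddle point and the starting minimum, for a stated temperature and standard state. The calculation places this step at a 31.6 kcal/mol barrier in free energy (harmonic, 1 atm) above the reactant at its lowest located minimum at ωB97M-V/def2-TZVP//B3LYP-D3(BJ)/def2-SVP in the gas phase.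

B: Where does it stand once the low modes get their own treatment?

A: Here the saddle point stands at a 31.3 kcal/mol barrier in free energy (low modes after Grimme, 1 atm) above the reactant at its lowest located minimum at ωB97M-V/def2-TZVP//B3LYP-D3(BJ)/def2-SVP in the gas phase.

B: And with the other standard state?

A: Next comes a 31.6 kcal/mol barrier in free energy (harmonic, 1 M) above the reactant at its lowest located minimum at ωB97M-V/def2-TZVP//B3LYP-D3(BJ)/def2-SVP in the gas phase. Beside it stands a 31.3 kcal/mol barrier in free energy (low modes after Grimme, 1 M) above the reactant at its lowest located minimum at ωB97M-V/def2-TZVP//B3LYP-D3(BJ)/def2-SVP in the gas phase.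

B: How large are these shifts on the method used for the geometries?

A: At B3LYP-D3(BJ)/def2-SVP in the gas phase, electronic energy with zero-point energy in place of electronic energy lowers the barrier, counted from the reactant at its lowest located minimum, by 2.8 kcal/mol. Next, at B3LYP-D3(BJ)/def2-SVP in the gas phase, enthalpy in place of electronic energy lowers the barrier, counted from the reactant at its lowest located minimum, by 3.5 kcal/mol. Then, at B3LYP-D3(BJ)/def2-SVP in the gas phase, free energy (low modes after Grimme, 1 atm) in place of electronic energy lowers the barrier, counted from the reactant at its lowest located minimum, by 2.0 kcal/mol.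

B: Is there a second place to start the count?

A: A second starting point gives a 30.4 kcal/mol barrier in electronic energy above the minimum at the reactant end of the path at ωB97M-V/def2-TZVP//B3LYP-D3(BJ)/def2-SVP in the gas phase.

B: Where does the step lead?

A: The step has a 4.8 kcal/mol reaction energy in electronic energy between the minima at the two ends of the path at ωB97M-V/def2-TZVP//B3LYP-D3(BJ)/def2-SVP in the gas phase. The path shows a 3.5 kcal/mol reaction energy in electronic energy between the minima at the two ends of the path at B3LYP-D3(BJ)/def2-SVP in the gas phase.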